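The drawn structures fix the comparison. The alkyne `[CH:9]#[C:5]Cc1ccc(Cl)cc1` has hydrogen on its terminal carbon C9, and its internal carbon C5 bears a methylene group that leads to a chlorinated benzene ring. Its partner is either `C[CH:8]=[N+:7]=[N-:3]`, the methyl member, or `[CH2:8]=[N+:7]=[N-:3]`, the hydrogen member. The one difference is the group on the diazo carbon C8, an atom that gains a bond in the reaction, as drawn for the methyl member: `C[CH:8]=[N+:7]=[N-:3].Clc1ccc(C[C:5]#[CH:9])cc1>>C[C@@H:8]1[N:7]=[N:3][CH:9]=[C:5]1Cc1ccc(Cl)cc1`. C8-C5 forms, N3-C9 forms, and a ring of five atoms closes. In the same drawing, C8-N7 drops to a single bond and C5-C9 drops from a triple to a double bond. The varied group on C8 therefore stands directly beside the benzylic substituent on C5 across the new bond.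

From the structures alone, a methyl group on C8 would be expected to push electron density into the dipole and raise its filled frontier orbital. The forecaster reasoned that the dipole's filled orbital and the alkyne's empty orbital would govern the step since it judged the alkyne not to be electron-poor, a mistaken reason, as an electron-poor alkyne would strengthen the interaction of these orbitals. A narrower gap between them should lower the barrier. The methyl group was also expected to support the partial positive character developing at C8. The forecaster expected repulsion between the methyl group and the benzylic substituent to take back part of that electronic gain. The forecaster concluded that the methyl member would have the lower barrier and guessed the gap between the two.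

Unless something else is named, an energy here is an electronic energy at ωB97M-V/def2-TZVP on geometries from B3LYP-D3(BJ)/def2-SVP in the gas phase and a barrier is counted from the separated molecules. Concerning the order of the two members, the blind forecast that the methyl member would have the lower barrier holds: the barrier in electronic energy above the separated molecules at ωB97M-V/def2-TZVP//B3LYP-D3(BJ)/def2-SVP in the gas phase for the methyl member, 13.9 kcal/mol, is lower than that for the hydrogen member, 16.7 kcal/mol. The blind forecast of 1.5 kcal/mol for the gap by which the methyl member would lie below the other, both barriers taken in electronic energy above the separated molecules at ωB97M-V/def2-TZVP//B3LYP-D3(BJ)/def2-SVP in the gas phase, came out 1.3 kcal/mol too small, which counts as a hit. Stated for the pair itself, the barrier in electronic energy above the separated molecules at ωB97M-V/def2-TZVP//B3LYP-D3(BJ)/def2-SVP in the gas phase of the methyl member lies 2.8 kcal/mol below that of the hydrogen member.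

Each transition state can now be examined. The methyl group stands on C8. The bond to ask about is C8-C5, and then N3-C9 at the other end of the diazo unit. Bond orders are Wiberg bond orders in the IAO basis, at B3LYP-D3(BJ)/def2-SVP. For C8-C5 and N3-C9, the two members are about the same in the mean share of their change in bond order that the two forming bonds have made, the share of its change in bond order that C8-C5 has made, the share of its change in bond order that N3-C9 has made and the synchronicity, all at the transition state. As for the position on the path, the transition state is early in both members.

The step ends in the ring `C[C@@H]1N=NC=C1Cc1ccc(Cl)cc1` for the methyl member and `Clc1ccc(CC2=CN=NC2)cc1` for the hydrogen member. At that end of the step, the reaction energy in electronic energy between the separate, relaxed molecules of the two sides at ωB97M-V/def2-TZVP//B3LYP-D3(BJ)/def2-SVP in the gas phase for the methyl member, -59.3 kcal/mol, is lower than that for the hydrogen member, -56.7 kcal/mol. For the reader to weigh how far the effect hangs on the method, the barrier in electronic energy above the separated molecules at B3LYP-D3(BJ)/def2-SVP in the gas phase for the methyl member, 10.5 kcal/mol, is lower than that for the hydrogen member, 13.3 kcal/mol.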